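Look at the two partners as drawn, and start with what sits on the reacting atoms. One partner is `C[C:9](C)=[N+:4]=[N-:8]`. You can see that its carbon C9 carries two methyl groups, that C9 is double-bonded to N4, and that N8 is the terminal nitrogen. The other partner is `C/[CH:5]=[CH:3]\C1CCC1`, with a double bond between C3 and C5. What hangs on those two carbons? C5 carries a methyl group, C3 carries a cyclobutyl ring, and each keeps one hydrogen. The methyl group and the cyclobutyl ring stand cis across the double bond.

Now, how can these two molecules join? C9 has to bond to one alkene carbon and N8 to the other, and you have two ways of doing that. On path 2, C9-C3 forms and N8-C5 forms, as in `C[C:9](C)=[N+:4]=[N-:8].C/[CH:5]=[CH:3]\C1CCC1>>C[C:9]1(C)[N:4]=[N:8][C@@H:5](C)[C@H:3]1C1CCC1`. On path 1, C9-C5 forms and N8-C3 forms, as in `C[C:9](C)=[N+:4]=[N-:8].C/[CH:5]=[CH:3]\C1CCC1>>C[C:9]1(C)[N:4]=[N:8][C@H:3](C2CCC2)[C@@H:5]1C`. Either way two bonds form, C3-C5 drops to a single bond, and C9-N4 drops to a single bond. Either way a ring of five atoms closes. What differs in the products? Path 2 gives `C[C@@H:5]1[N:8]=[N:4][C:9](C)(C)[C@@H:3]1C1CCC1`, where the cyclobutyl-bearing carbon is bonded to C9 with its two methyl groups. Path 1 gives `C[C@H:5]1[C@@H:3](C2CCC2)[N:8]=[N:4][C:9]1(C)C`, where that carbon is bonded to N8 and the methyl-bearing carbon is bonded to C9.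

What would you guess from these drawings alone? The forecaster reasoned that the two alkene carbons would be nearly equivalent electronically. It reasoned that contact between groups should decide the orientation. The forecaster argued that a cyclobutyl group would take up more room than a methyl group. The forecaster expected that path 2 would force the two largest groups onto neighbouring ring atoms, and that this would raise its barrier. The forecaster expected that path 1 would keep those groups apart and would have the lower barrier.

Here the level is ωB97M-V/def2-TZVP//B3LYP-D3(BJ)/def2-SVP in the gas phase, energies are told in electronic energy and a barrier is measured from the separated molecules, save where something else is named. Concerning the two barriers, the blind forecast that path 1 would have the lower barrier does not hold: the barrier in electronic energy above the separated molecules at ωB97M-V/def2-TZVP//B3LYP-D3(BJ)/def2-SVP in the gas phase on path 2, 14.0 kcal/mol, and that on path 1, 14.0 kcal/mol, are about the same. How wide is the gap between them? In the calculation, the barrier in electronic energy above the separated molecules at ωB97M-V/def2-TZVP//B3LYP-D3(BJ)/def2-SVP in the gas phase of path 1 and that of path 2 lie 0.0 kcal/mol apart, which counts as about the same. Path 1 and path 2 lie too close to name a winner.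

Now follow each path to its saddle point. On each one, the reacting atoms C9, N4, N8, C3 and C5 form a ring of five atoms at the transition state. How far have the new bonds come by then? The bond orders are of Wiberg's kind, in the IAO basis, at B3LYP-D3(BJ)/def2-SVP. Take path 2, and read the bond from C9 and then the one from N8. C9-C3 stands at 34% of its change in bond order at the transition state of path 2, and N8-C5 stands at 31% of its change in bond order. Put into words for that saddle point, at the transition state of path 2, C9-C3 and N8-C5 are about equally far along.

Turn now to path 1, where the two alkene carbons have swapped partners. C9-C5 stands at 34% of its change in bond order at the transition state of path 1, and N8-C3 stands at 31% of its change in bond order. For this orientation, C9-C5 and N8-C3 are about equally far along at the transition state of path 1.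

Set the two saddle points side by side, and you find that the two paths are about the same in the mean share of their change in bond order that the two forming bonds have made and the synchronicity, all at the transition state. Where do they lie along their paths? The transition state is early in both paths.

What about the two products you drew at the start? For these rings, the reaction energy in electronic energy between the separate, relaxed molecules of the two sides at ωB97M-V/def2-TZVP//B3LYP-D3(BJ)/def2-SVP in the gas phase on path 2, -43.2 kcal/mol, and that on path 1, -42.8 kcal/mol, are about the same.

Finally, look at the barriers once more: the barrier in electronic energy above the separated molecules at B3LYP-D3(BJ)/def2-SVP in the gas phase on path 2, 10.9 kcal/mol, and that on path 1, 10.8 kcal/mol, are about the same.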